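`C[C:7](C)=[N+:6](c1ccccc1F)[BH3-:1]`

In the structure on the left, B1 carries three hydrogens, one of them named H1, and is bonded to N6. N6 bears a formal positive charge and B1 a formal negative one. N6 also holds a phenyl ring with a fluorine on the ring carbon next to the point of attachment. C7, joined to N6 by a double bond, carries two methyl groups. The step as drawn is `C[C:7](C)=[N+:6](c1ccccc1F)[BH3-:1]>>C[CH:7](C)[N:6](c1ccccc1F)[BH2:1]`. The step drawn here, read from left to right, is a hydride shift from boron to carbon in the Lewis adduct of a borane and an imine. The step starts from the Lewis adduct of the borane and the imine, and the B-N bond stays; the saddle point and the path are computed here for that adduct alone, in the gas phase.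

On the right, the former H1 stands on C7, B1 keeps two hydrogens, and neither N6 nor B1 has a formal charge. Reading across the arrow, B1-H1 breaks, H1-C7 forms, and C7-N6 drops to a single bond. How high is the saddle point between these two ends? How much does that height depend on the kind of energy, on the level of theory and on the medium? And where does the step end, relative to its start?

A convention comes first: unless something else is named, an energy here is an electronic energy at ωB97M-V/def2-TZVP on geometries from B3LYP-D3(BJ)/def2-SVP in the gas phase and a barrier is counted from the reactant at its lowest located minimum. The calculation gives the step a 24.5 kcal/mol barrier above the reactant at its lowest located minimum, in electronic energy at ωB97M-V/def2-TZVP//B3LYP-D3(BJ)/def2-SVP in the gas phase.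

Zero-point energy is the vibrational energy that a molecule retains even in its lowest vibrational state. With that term, the step has a 23.6 kcal/mol barrier above the reactant at its lowest located minimum, in electronic energy with zero-point energy at ωB97M-V/def2-TZVP//B3LYP-D3(BJ)/def2-SVP in the gas phase. The next kind of energy is enthalpy, and here the step shows a 23.2 kcal/mol barrier above the reactant at its lowest located minimum, in enthalpy at ωB97M-V/def2-TZVP//B3LYP-D3(BJ)/def2-SVP in the gas phase. The same comparison exists on the level of the geometries. There, at B3LYP-D3(BJ)/def2-SVP in the gas phase, enthalpy in place of electronic energy lowers the barrier, counted from the reactant at its lowest located minimum, by 1.3 kcal/mol. Free energy comes next, and the step carries a 24.5 kcal/mol barrier above the reactant at its lowest located minimum, in free energy (harmonic, 1 atm) at ωB97M-V/def2-TZVP//B3LYP-D3(BJ)/def2-SVP in the gas phase. The other treatment of the low modes brings a 24.3 kcal/mol barrier above the reactant at its lowest located minimum, in free energy (low modes after Grimme, 1 atm) at ωB97M-V/def2-TZVP//B3LYP-D3(BJ)/def2-SVP in the gas phase. The change of standard state brings a 24.5 kcal/mol barrier above the reactant at its lowest located minimum, in free energy (harmonic, 1 M) at ωB97M-V/def2-TZVP//B3LYP-D3(BJ)/def2-SVP in the gas phase. The same change, applied to the other treatment of the low modes, brings a 24.3 kcal/mol barrier above the reactant at its lowest located minimum, in free energy (low modes after Grimme, 1 M) at ωB97M-V/def2-TZVP//B3LYP-D3(BJ)/def2-SVP in the gas phase.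

The structures can also stay fixed while the level of theory changes. Side by side, with the saddle point and the minima on both sides kept as optimised at B3LYP-D3(BJ)/def2-SVP, the barrier in electronic energy above the reactant at its lowest located minimum in the gas phase comes to 24.3 kcal/mol at B3LYP-D3(BJ)/def2-SVP, 24.3 kcal/mol at M06-2X/6-31G(d), 24.2 kcal/mol at M06-2X/def2-TZVP, 24.7 kcal/mol at ωB97X-D/def2-SVP and 24.5 kcal/mol at ωB97M-V/def2-TZVP. Taken against the level of the geometries, in electronic energy in the gas phase, the change from B3LYP-D3(BJ)/def2-SVP to M06-2X/6-31G(d)//B3LYP-D3(BJ)/def2-SVP moves the barrier, counted from the reactant at its lowest located minimum, by 0.0 kcal/mol: the two values count as about the same. Likewise, in electronic energy in the gas phase, the change from B3LYP-D3(BJ)/def2-SVP to M06-2X/def2-TZVP//B3LYP-D3(BJ)/def2-SVP moves the barrier, counted from the reactant at its lowest located minimum, by 0.1 kcal/mol: the two values count as about the same. For the remaining level, in electronic energy in the gas phase, the change from B3LYP-D3(BJ)/def2-SVP to ωB97X-D/def2-SVP//B3LYP-D3(BJ)/def2-SVP moves the barrier, counted from the reactant at its lowest located minimum, by 0.4 kcal/mol: the two values count as about the same.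

Two solvents, each in two continuum models, complete the comparison. Going from the gas phase to a conductor-like polarizable continuum model of acetonitrile at B3LYP-D3(BJ)/def2-SVP, in electronic energy, raises the barrier, counted from the reactant at its lowest located minimum, by 3.3 kcal/mol, and going from the gas phase to the SMD (solvation model based on density) continuum model of acetonitrile at B3LYP-D3(BJ)/def2-SVP, in electronic energy, raises the barrier, counted from the reactant at its lowest located minimum, by 4.2 kcal/mol. Going from the gas phase to a conductor-like polarizable continuum model of toluene at B3LYP-D3(BJ)/def2-SVP, in electronic energy, raises the barrier, counted from the reactant at its lowest located minimum, by 1.8 kcal/mol, and going from the gas phase to the SMD (solvation model based on density) continuum model of toluene at B3LYP-D3(BJ)/def2-SVP, in electronic energy, raises the barrier, counted from the reactant at its lowest located minimum, by 2.2 kcal/mol.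

The path has a reaction energy that comes to -24.3 kcal/mol between the minima at the two ends of the path, in electronic energy at B3LYP-D3(BJ)/def2-SVP in the gas phase. The step has a reaction energy that comes to -24.5 kcal/mol between the minima at the two ends of the path, in electronic energy at ωB97M-V/def2-TZVP//B3LYP-D3(BJ)/def2-SVP in the gas phase.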